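What does it cost to carry a silicon atom along a three-carbon chain, and which of its two bonds gives way to the other on the journey? Here is the step, with labels on the reacting atoms: `C[SiH2:8][CH2:6]/[CH:9]=[CH:1]/c1ccccc1Cl>>C[SiH2:8][C@@H:1](c1ccccc1Cl)[CH:9]=[CH2:6]`

The step drawn here, read from left to right, is a 1,3-silyl shift of an allylsilane.

Read the left side with me. Si8 carries a methyl group and two hydrogens, and it is bonded to C6, a methylene carbon. C6 is joined to C9, and C9 is double-bonded to C1. C1 holds a benzene ring with a chlorine on the ring carbon next to the point of attachment. Now the right side. Si8 sits on C1, the ring stays on C1, and C9 and C6 form a terminal vinyl group. So what has to happen? One bond forms, Si8-C1, and one breaks, Si8-C6. In the drawing, C9-C1 drops to a single bond and C6-C9 rises to a double bond.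

That leaves you with open questions. Does Si8 let go of C6 before it has a hold on C1? Do the bonds change in one go, or with a stop on the way?

Take the lengths. The optimised reactant has Si8-C6 measuring 1.91 Å at the reactant end of the path, and the optimised product has Si8-C1 measuring 1.93 Å at the product end of the path. Between these two minima stands a saddle point with a single imaginary frequency of 320i cm-1. Its geometry has 2.36 Å for Si8-C1 and 2.46 Å for Si8-C6 at the transition state.

How far has each bond come? The bond orders are of Wiberg's kind, in the IAO basis and the charges are IAO charges, at B3LYP-D3(BJ)/def2-SVP. The calculation finds an Si8-C6 bond order of 0.20 at the transition state, next to an Si8-C1 bond order of 0.21. Now the progress of each bond. Si8-C6 stands at 80% of its change in bond order. Si8-C1 stands at 23% of its change in bond order. What about the sequence? Along the path Si8-C1 lags behind Si8-C6, and along the path the bonds change in one stage.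

Where on the road are we, then? On average the two forming and breaking bonds stand at 51% of their change in bond order at the transition state, and this is a central transition state.

What happens to the charges on the way? On the travelling atom, you find Si8 with a charge of 0.80 e at the reactant end of the path and Si8 with a charge of 0.90 e at the transition state. The carbon it departs from is C6, with C6 with a charge of -0.51 e at the reactant end of the path and C6 with a charge of -0.41 e at the transition state. The carbon it arrives at is C1, with C1 with a charge of -0.17 e at the reactant end of the path and C1 with a charge of -0.29 e at the transition state.

Now for the price of the journey. What follows is electronic energy at ωB97X-D/def2-SVP on geometries from B3LYP-D3(BJ)/def2-SVP in the gas phase wherever nothing else is named, with each barrier counted from the minimum at the reactant end of the path. The computed climb comes out as a barrier of 50.3 kcal/mol in electronic energy above the minimum at the reactant end of the path at ωB97X-D/def2-SVP//B3LYP-D3(BJ)/def2-SVP in the gas phase. And where does the step end? It closes with a 5.2 kcal/mol reaction energy in electronic energy between the minima at the two ends of the path at ωB97X-D/def2-SVP//B3LYP-D3(BJ)/def2-SVP in the gas phase.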